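In `CC[CH:3]([N:6]=[CH2:8])[CH:9]=O>>CC/[CH:3]=[N:6]/[CH2:8][CH:9]=O` the bond to be made is C8-C9 and the bond to be broken is C9-C3. In this step, as in every member of its class, a carbon-carbon bond forms, a carbon-carbon bond breaks, a carbon-nitrogen single bond becomes a double bond and a carbon-nitrogen double bond becomes a single bond; the members are steps that start from one molecule, all from two public data sets and recomputed here. The sorting looks at the changing bonds and at which of them share an atom, at nothing beyond in the molecule; the members hold up to 10 non-hydrogen atoms. The reactant is an aldehyde and an imine in one molecule. C3 is a saturated carbon bearing an ethyl group, one hydrogen, the imine nitrogen N6 and the formyl carbon C9. N6 carries no hydrogen; it is singly bonded to C3 and doubly bonded to C8, a methylene end with two hydrogens. C9 bears one hydrogen and a doubly bonded oxygen, and its only link to the rest of the molecule is the bond to C3. The two carbons flanking N6 are the old and the new site of the formyl group, which ends on C8 in place of C3. In the same step C3-N6 rises to a double bond and C8-N6 drops to a single bond. At the saddle point the reacting atoms C3, N6, C8 and C9 form a ring of four atoms. The product is a new imine: C3 now bears the ethyl group, one hydrogen and the double bond to N6, and C8 bears two hydrogens and the formyl group. The two barriers told here count from the minimum at the reactant end of the path; in this class one molecule passes through the saddle point; all at B3LYP-D3(BJ)/def2-SVP in the gas phase, the geometries and harmonic frequencies too. At absolute zero the vibrations still hold energy, the zero-point energy; its change up to the saddle point corrects the electronic barrier. In electronic energy the barrier is 67.1 kcal/mol, with zero-point energy 65.1 kcal/mol: this step's correction comes to -2.0 kcal/mol. Among 139 steps of this class the correction runs from -3.7 kcal/mol to -1.7 kcal/mol in four cases of five, with -2.6 kcal/mol as its median; the step told here lies inside that range. A margin of 1.1 kcal/mol around the electronic barrier less 2.6 kcal/mol took in at least four in five of these steps: keep it for a further step. What the median correction gives here, 64.5 kcal/mol, misses the computed 65.1 kcal/mol by 0.6 kcal/mol: inside the margin.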